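`C/[N:9]=[NH+:2]/[CH2-:5].[OH+]=[C:6]=[CH-:8]`

Five atoms carry most of the changes in this step: C5, N2 and N9 of `C/[N:9]=[NH+:2]/[CH2-:5]`, and C6 and C8 of `[OH+]=[C:6]=[CH-:8]`. At the saddle point these five reacting atoms form a ring. What can be read off the drawings alone? C5 is a methylene end with a formal negative charge, N2 next to it bears a hydrogen and a formal positive charge, and N9 carries the methyl group. In the other molecule C6 holds the protonated oxygen and C8 is the terminal carbon with its formal negative charge. The product is `C[N:9]1[CH:8]=[C:6](O)[CH2:5][NH:2]1`, in which all formal charges are gone. To get there, C5-C6 forms and N9-C8 forms. The bond N9-N2, drawn double in the reactant, drops to a single bond in the product, and so does the bond from C6 to the oxygen.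

The structures tell which bonds change; they are silent on the height of the climb. A sceptic has to ask one thing ahead of any number: counted from where, in which kind of energy, and at which level? Here barriers are counted from the separated molecules; unless something else is named they are given in electronic energy, in the gas phase, at B3LYP-D3(BJ)/def2-SVP. The saddle point and the minima on both sides were optimised at that level, and every other level is a single point on those structures.

How much does the barrier move when the level is exchanged and the structures are kept? Which way does each exchange go? Take the level with the same basis set to begin with: in electronic energy in the gas phase, the change from B3LYP-D3(BJ)/def2-SVP to B3LYP/def2-SVP//B3LYP-D3(BJ)/def2-SVP raises the barrier, counted from the separated molecules, by 5.0 kcal/mol. Next comes a level that differs in its other parts as well: in electronic energy in the gas phase, the change from B3LYP-D3(BJ)/def2-SVP to M06-2X/def2-TZVP//B3LYP-D3(BJ)/def2-SVP raises the barrier, counted from the separated molecules, by 3.1 kcal/mol. What of the remaining level? There, in electronic energy in the gas phase, the change from B3LYP-D3(BJ)/def2-SVP to ωB97M-V/def2-TZVP//B3LYP-D3(BJ)/def2-SVP raises the barrier, counted from the separated molecules, by 2.7 kcal/mol.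

A shift is only a difference, and a reader who meets a barrier in a paper meets the barrier itself. What does each level say for the climb as such? The starting value, from which the three shifts were counted, is a 3.7 kcal/mol barrier in electronic energy above the separated molecules at B3LYP-D3(BJ)/def2-SVP in the gas phase. For the exchange taken up at the start, the calculation gives an 8.7 kcal/mol barrier in electronic energy above the separated molecules at B3LYP/def2-SVP//B3LYP-D3(BJ)/def2-SVP in the gas phase. The next level yields a 6.8 kcal/mol barrier in electronic energy above the separated molecules at M06-2X/def2-TZVP//B3LYP-D3(BJ)/def2-SVP in the gas phase. For the remaining level the calculation gives a 6.4 kcal/mol barrier in electronic energy above the separated molecules at ωB97M-V/def2-TZVP//B3LYP-D3(BJ)/def2-SVP in the gas phase.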